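`C[N:4](C)[CH2:6][C:1](N)(N)[OH:7]`

Which bonds have to be made and broken here, and between which of the labelled atoms C1, N4, C6 and O7? You read them off this step: `C[N:4](C)[CH2:6][C:1](N)(N)[OH:7]>>C[N:4](C)[C:1](N)(N)[CH2:6][OH:7]`. This step is classed by the bonds that change in it: a carbon-nitrogen bond forms, a carbon-oxygen bond forms, a carbon-nitrogen bond breaks and a carbon-oxygen bond breaks; the other members are steps that start from one molecule, taken from two public data sets and computed anew, that share this pattern. Of a structure only the changing bonds, and which of them have an atom in common, decide on membership; 10 non-hydrogen atoms is the largest member's size.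

Start with the reactant, an open chain of eight non-hydrogen atoms with no ring in it. What do you find at N4? Two methyl groups and the methylene carbon C6. And at C6? You see N4 on one side, C1 on the other, and two hydrogens. Now look at C1, the carbon with four neighbours that are all non-hydrogen atoms: C6, two amino groups and the hydroxyl oxygen O7. What has to go? C1-O7 breaks, taking the hydroxyl oxygen off C1, and C6-N4 breaks, taking the dimethylamino nitrogen off C6. What is new in the product, an isomer of the reactant? C1-N4 forms, and C1 now bears N4 with its two methyl groups beside the two amino groups; C6-O7 forms, and C6 now bears the hydroxyl oxygen O7 and two hydrogens. And at the saddle point? There the reacting atoms C1, N4, C6 and O7 form a ring of four atoms.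

Gas phase, electronic energies, barriers from the minimum at the reactant end of the path; the geometries come from B3LYP-D3(BJ)/def2-SVP. 87.9 kcal/mol at M06-2X/def2-TZVP, 85.9 kcal/mol at ωB97M-V/def2-TZVP: this step's barrier moves by -2.0 kcal/mol between the two. The class's own record, 107 steps computed alike: a median move of -2.1 kcal/mol, eight of ten from -3.6 kcal/mol to -0.8 kcal/mol: this step lies inside that span. Add the class's median to a barrier at M06-2X/def2-TZVP: in eight of ten or more of these steps the sum lay within 1.5 kcal/mol of the barrier at ωB97M-V/def2-TZVP; on a next step of the class allow for as much. This step's own barriers, 87.9 kcal/mol at M06-2X/def2-TZVP and 85.9 kcal/mol at ωB97M-V/def2-TZVP, differ by 2.0 kcal/mol; once the median is added the distance is 0.1 kcal/mol (the sum: 85.8 kcal/mol): within the allowance. This step belongs to the 107 steps counted.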